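The bond to be made in `CCOc1cc(C)[n:1][c:6]([N:2]=[N+:8]=[N-:9])c1>>CCOc1cc(C)[n:1]2[c:6](c1)[n:2][n:8][n:9]2` is N1-N9, and the drawing marks no bond as broken. Both sides hold the same atoms. N1 is the nitrogen of the six-membered ring of `CCOc1cc(C)[n:1][c:6]([N:2]=[N+:8]=[N-:9])c1`, which has five carbons besides it. C6, a ring neighbour of N1, carries a chain of three nitrogens. N2 is bonded to C6, N8 stands in the middle of the chain with a formal positive charge, and N9 stands at its free end with a formal negative charge. The drawing has N2 doubly bonded to N8, and N8 doubly bonded to N9. The other ring carbon next to N1 carries a methyl group, and the ethoxy group stands on the ring carbon across from N1.

In `CCOc1cc(C)[n:1]2[n:9][n:8][n:2][c:6]2c1` a five-membered ring of four nitrogens and one carbon shares an edge with the six-membered ring. Its atoms are N1, C6, N2, N8 and N9. N1 has two ring neighbours in the reactant, and in the product N9 joins them as its third. The product as drawn carries no formal charges.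

The step drawn here, read from left to right, is an azide-tetrazole ring closure.

Energies and bond orders come in from here on. Unless something else is named, an energy here is an electronic energy at B3LYP-D3(BJ)/def2-SVP in the gas phase and a barrier is counted from the minimum at the reactant end of the path. The bond orders are of Wiberg's kind, in the IAO basis. What separates N1 from N9 on the way to the transition state? At 23% of the stretch of the path in which the bonds change, the electronic energy at B3LYP-D3(BJ)/def2-SVP in the gas phase is 17.5 kcal/mol above the minimum at the reactant end of the path, with N1-N9 at 2.24 Å (bond order 0.21).

Where does the transition state lie? The transition state is reached at 46% of the stretch of the path in which the bonds change.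

How high is the barrier? The climb is a 19.2 kcal/mol barrier in electronic energy above the minimum at the reactant end of the path at B3LYP-D3(BJ)/def2-SVP in the gas phase. Beside it stands a 19.0 kcal/mol barrier in electronic energy above the minimum at the reactant end of the path at ωB97M-V/def2-TZVP//B3LYP-D3(BJ)/def2-SVP in the gas phase.

How far has the bond change come at that saddle point? Judged by how far the bond change has come at the transition state, 35% (under 40% early, over 60% late), the transition state is early; the per cent of the stretch says where it lies on the way, which is another measure.

By which point of the stretch has N1-N9 made half of its change? N1-N9 has made half of its change by 60% of the stretch of the path in which the bonds change. Along the path the bonds change in one stage.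

What do N1 and N9 show on the product side of the transition state? At 96% of the stretch of the path in which the bonds change, the electronic energy at B3LYP-D3(BJ)/def2-SVP in the gas phase is 4.9 kcal/mol above the minimum at the reactant end of the path, with N1-N9 at 1.46 Å (bond order 1.06). From the point at 96% of that stretch the energy has 5.4 kcal/mol yet to fall to the minimum at the product end of the path. Next comes a -0.5 kcal/mol reaction energy in electronic energy between the minima at the two ends of the path at B3LYP-D3(BJ)/def2-SVP in the gas phase.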